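Both paths leave the same structure, `[Cl:9][C:1][CH2:6]c1ccncc1`, and this case is best opened with what they share. C1 has two neighbours in the drawing, Cl9 and C6. C6 carries two hydrogens, H6 among them, and is joined to a pyridine ring at the ring carbon opposite the nitrogen. The ring has six atoms and takes part in none of the drawn bond changes. One path is drawn as `c1cc([CH2:6][C:1][Cl:9])ccn1>>c1cc(/[CH:6]=[CH:1]\[Cl:9])ccn1`, the other as `Cl[C:1][CH2:6]c1ccncc1>>Cl/[CH:1]=[CH:6]/c1ccncc1`. Read atom by atom, the two drawings list the same changes: H6 moves from C6 to the neighbouring C1, so H6-C1 forms, H6-C6 breaks, and C6-C1 rises to a double bond. Cl9 stays on C1 and the ring stays on C6 throughout.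

The bonds alone therefore give the two paths no separate identity, and their names must do it. The Z-alkene path ends in `[Cl:9]/[CH:1]=[CH:6]\c1ccncc1`, with chlorine and ring on one side of the new double bond. The E-alkene path ends in `Cl/[CH:1]=[CH:6]/c1ccncc1`, with the two on opposite sides. Where does each transition state lie along its path, and what are the distances around H6 there? How high is each barrier? At which atoms do the two transition states part? The drawings leave these questions open, and what can be said about them rests on computed distances, charges and energies.

Bond orders are Wiberg bond orders in the IAO basis and charges are IAO charges, at B3LYP-D3(BJ)/def2-SVP. For the migrating hydrogen on the Z-alkene path, H6-C1 at the Z-alkene transition state, 1.36 Å, is longer than H6-C6, 1.29 Å. On the E-alkene path, H6-C6 at the E-alkene transition state, 1.29 Å, is shorter than H6-C1, 1.34 Å. As for the place of these saddle points along the reaction coordinate, the transition state is central in both paths.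

The question of height comes next. Energies are given in electronic energy at ωB97M-V/def2-TZVP//B3LYP-D3(BJ)/def2-SVP in the gas phase and a barrier is counted from the reactant at its lowest located minimum, unless something else is named. Going from the E-alkene path to the Z-alkene path raises the barrier in electronic energy above the reactant at its lowest located minimum at ωB97M-V/def2-TZVP//B3LYP-D3(BJ)/def2-SVP in the gas phase by 2.1 kcal/mol, from 9.2 kcal/mol to 11.3 kcal/mol. On these numbers, the E-alkene path is favoured over the Z-alkene path, of the paths computed. The Z-alkene path ends with a reaction energy of -59.0 kcal/mol in electronic energy between the reactant and the product, each at its lowest located minimum at ωB97M-V/def2-TZVP//B3LYP-D3(BJ)/def2-SVP in the gas phase on the Z-alkene path. The E-alkene path ends with a reaction energy of -60.0 kcal/mol in electronic energy between the reactant and the product, each at its lowest located minimum at ωB97M-V/def2-TZVP//B3LYP-D3(BJ)/def2-SVP in the gas phase on the E-alkene path.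

What, then, sets the two transition states apart? Of the atoms directly involved in the transfer, the two paths are about the same in the H6-C1 distance, the H6-C6 distance, the charge on H6 and the charge on C1, all at the transition state. C6, the carbon that keeps the ring, is the atom to turn to next. Here, the charge on C6 at the E-alkene transition state, -0.12 e, is more positive than that at the Z-alkene transition state, -0.15 e. The calculation offers this contrast as a fact about the two saddle points, and the discussion goes no further with it.

One pair of barriers remains, taken at the level that supplied the geometries. The barrier in electronic energy above the reactant at its lowest located minimum at B3LYP-D3(BJ)/def2-SVP in the gas phase on the E-alkene path, 9.6 kcal/mol, is lower than that on the Z-alkene path, 10.8 kcal/mol.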